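In the diene `F/[CH:7]=[CH:5]/[CH:6]=[CH2:4]` a fluorine sits on C7, one end of the conjugated chain, while the other end, C4, is a methylene end with hydrogens alone. C5 and C6, the two inner carbons, carry hydrogen and nothing else. In the aldehyde `Fc1cccc(C[CH:9]=[O:3])c1` the reacting carbon C9 holds the oxygen O3, one hydrogen and a methylene group, and that methylene leads to a benzene ring with a fluorine of its own. The two ends of the diene have to find the two ends of C9-O3, and the drawing allows two pairings.

In the ortho pairing, `F/[CH:7]=[CH:5]/[CH:6]=[CH2:4].Fc1cccc(C[CH:9]=[O:3])c1>>Fc1cccc(C[C@H:9]2[C@H:7](F)[CH:5]=[CH:6][CH2:4][O:3]2)c1`, C7 bonds to C9 and C4 bonds to O3. C7-C9 and C4-O3 are the new bonds, and the fluorine-bearing carbon ends up next to C9, as in the exo ortho product `Fc1cccc(C[C@@H]2OCC=C[C@H]2F)c1`. In the meta pairing, `F/[CH:7]=[CH:5]/[CH:6]=[CH2:4].Fc1cccc(C[CH:9]=[O:3])c1>>Fc1cccc(C[C@@H:9]2[CH2:4][CH:6]=[CH:5][C@@H:7](F)[O:3]2)c1`, C4-C9 and C7-O3 are the new bonds, and the fluorine-bearing carbon ends up on O3, as in the exo meta product `Fc1cccc(C[C@@H:9]2[CH2:4][CH:6]=[CH:5][C@@H:7](F)[O:3]2)c1`. Each product holds a ring of six atoms with O3 in it. In the ortho pairing C9-O3, C7-C5 and C6-C4 each drop to a single bond, and C5-C6 rises to a double bond. Each pairing also goes by two names, exo and endo, with the same two bonds made on both paths; the endo ortho product is `Fc1cccc(C[C@H:9]2[O:3][CH2:4][CH:6]=[CH:5][C@H:7]2F)c1`, and in each pairing the exo and the endo product differ in the configuration at C9.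

That leaves four paths and several open questions. How far has each new bond come at its transition state? How high is each barrier, and does the pairing or the exo and endo name mark the larger difference? How do the reaction energies stand beside the barriers?

At each of the four transition states the reacting atoms form a ring of six atoms. For the changing bonds, the bond orders are of Wiberg's kind, in the IAO basis, at B3LYP-D3(BJ)/def2-SVP.

Take the exo ortho path, with C7 meeting C9. The optimised structure has C7-C9 at 2.05 Å and C4-O3 at 2.03 Å at the transition state of the exo ortho path. There, C7-C9 has made 46% of its change in bond order, and C4-O3 has made 36% of its change in bond order.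

The exo meta path pairs C4 with C9 and C7 with O3. Its optimised structure has C4-C9 at 2.06 Å and C7-O3 at 2.05 Å at the transition state of the exo meta path. There, C4-C9 has made 46% of its change in bond order, and C7-O3 has made 30% of its change in bond order.

The endo ortho path makes the bonds of the ortho pairing again. The calculation has C7-C9 at 2.02 Å and C4-O3 at 2.05 Å at the transition state of the endo ortho path. There, C7-C9 has made 48% of its change in bond order, and C4-O3 has made 36% of its change in bond order.

The endo meta path makes the bonds of the meta pairing. Its computed structure has C4-C9 at 2.05 Å and C7-O3 at 2.03 Å at the transition state of the endo meta path. There, C4-C9 has made 47% of its change in bond order, and C7-O3 has made 31% of its change in bond order.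

How high, then, is each barrier? Unless the sentence names something else, read every energy as electronic energy at ωB97M-V/def2-TZVP on geometries from B3LYP-D3(BJ)/def2-SVP in the gas phase and every barrier as measured from the separated molecules. For the four paths, in rising order of the barrier in electronic energy above the separated molecules at ωB97M-V/def2-TZVP//B3LYP-D3(BJ)/def2-SVP in the gas phase: the endo meta path, 20.5 kcal/mol, and the exo meta path, 21.0 kcal/mol, about the same; the endo ortho path, 24.5 kcal/mol, and the exo ortho path, 25.1 kcal/mol, about the same. Setting the two meta paths side by side, the barrier in electronic energy above the separated molecules at ωB97M-V/def2-TZVP//B3LYP-D3(BJ)/def2-SVP in the gas phase of the exo meta path and that of the endo meta path lie 0.5 kcal/mol apart, which counts as about the same. The endo meta path and the exo meta path lie too close to name a winner. Between the two endo paths, the barrier in electronic energy above the separated molecules at ωB97M-V/def2-TZVP//B3LYP-D3(BJ)/def2-SVP in the gas phase of the endo meta path lies 4.0 kcal/mol below that of the endo ortho path. The series as a whole spans a range of 4.6 kcal/mol between the lowest and the highest value of the barrier in electronic energy above the separated molecules at ωB97M-V/def2-TZVP//B3LYP-D3(BJ)/def2-SVP in the gas phase in the series.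

Where on its path does each transition state stand? For the ortho pairing, the transition state of the exo ortho path is central, and the transition state of the endo ortho path is central. For the meta pairing, the transition state of the exo meta path is early, and the transition state of the endo meta path is early. Which new bond has come further on the exo meta path? C4-C9 is further along than C7-O3 at the transition state of the exo meta path.

Now the reaction energies: in rising order of the reaction energy in electronic energy between the separate, relaxed molecules of the two sides at ωB97M-V/def2-TZVP//B3LYP-D3(BJ)/def2-SVP in the gas phase: the exo meta path, -37.7 kcal/mol; the endo meta path, -35.5 kcal/mol; the exo ortho path, -29.4 kcal/mol; the endo ortho path, -26.8 kcal/mol. Does the reaction energy go along with the barrier here? Among the four paths, in every pair that differs in both, the lower barrier in electronic energy above the separated molecules at ωB97M-V/def2-TZVP//B3LYP-D3(BJ)/def2-SVP in the gas phase goes with the lower reaction energy between the separate, relaxed molecules of the two sides.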